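`C1C[N+:5]([O-:8])=[CH:2]C1.c1coc([C:6]#[CH:3])n1`

Trace this reaction along its path, and state where the transition state lies and how high the barrier stands.

The ring in which the bonds change has five atoms, C2, N5, O8, C3 and C6, and the reaction as drawn is `C1C[N+:5]([O-:8])=[CH:2]C1.c1coc([C:6]#[CH:3])n1>>c1coc([C:6]2=[CH:3][O:8][N:5]3CCC[C@@H:2]32)n1`. The step drawn here, read from left to right, is a 1,3-dipolar cycloaddition of a nitrone to an alkyne.

In the left-hand partner, a ring of five atoms holds N5, C2 and three methylene groups. C2 is double-bonded to N5, N5 bears the formal positive charge, and O8, attached to N5, bears the formal negative charge. In the right-hand partner, C6 and C3 are joined by a triple bond; C3 carries a hydrogen, and C6 carries a ring of five atoms with one oxygen and one nitrogen in it.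

Reading the right-hand side of the drawing, two new bonds form, C2-C6 and O8-C3. C2-N5 drops to a single bond, and C6-C3 drops to a double bond. The drawn charges on N5 and O8 are gone on that side. N5 and O8 stay joined, and the new ring of five atoms shares C2 and N5 with the old one. C2 has four single bonds there. C3 keeps its hydrogen and C6 keeps its ring. The three methylene groups take part in none of the drawn bond changes.

The setting, unless another is named: electronic energy, B3LYP-D3(BJ)/def2-SVP, the gas phase, with a barrier measured from the complex of the two partners. The bond orders are of Wiberg's kind, in the IAO basis.

The atoms to look at are C2 and C6 on one side and O8 and C3 on the other, the pairs that the two new bonds join. In the calculation, 2% of the way along the stretch of the path in which the bonds change, the electronic energy at B3LYP-D3(BJ)/def2-SVP in the gas phase lies 5.4 kcal/mol above the complex of the two partners; C2-C6 measures 2.81 Å (bond order 0.05), O8-C3 measures 2.43 Å (0.09).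

Where does the transition state lie? The transition state lies at 44% of the stretch of the path in which the bonds change.

How high does it stand? The calculation gives a 12.4 kcal/mol barrier in electronic energy above the complex of the two partners at B3LYP-D3(BJ)/def2-SVP in the gas phase. Beside it stands a 15.1 kcal/mol barrier in electronic energy above the complex of the two partners at ωB97M-V/def2-TZVP//B3LYP-D3(BJ)/def2-SVP in the gas phase.

How far have the bond changes come at that point? Judged by how far the bond changes have come at the transition state, 30% on average (under 40% early, over 60% late), the transition state is early; the per cent of the stretch says where it lies on the way, which is another measure. Along the path the bonds change in one stage.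

Now take C2-C6 and O8-C3 again. On the computed path, 76% of the way along the stretch of the path in which the bonds change, the electronic energy at B3LYP-D3(BJ)/def2-SVP in the gas phase lies 7.4 kcal/mol below the complex of the two partners; C2-C6 measures 1.96 Å (bond order 0.72), O8-C3 measures 1.55 Å (0.88).

Still, the point at 76% of that stretch is not the path's end: its energy stands 38.0 kcal/mol above the minimum at the product end of the path. The step has a reaction energy of -45.4 kcal/mol in electronic energy between the minima at the two ends of the path at B3LYP-D3(BJ)/def2-SVP in the gas phase.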